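`O=[C:8]([CH:6]=[N+:2]=[N-:7])[CH2:5]C(F)(F)F`

Bonds to make and break, by label: C5-C6 to make, C5-C8 and C6-N2 to break, in `O=[C:8]([CH:6]=[N+:2]=[N-:7])[CH2:5]C(F)(F)F>>[N:7]#[N:2].O=[C:8]=[CH:6][CH2:5]C(F)(F)F`. The step drawn here, read from left to right, is a Wolff rearrangement.

Notes on the reactant first. `[N-:7]=[N+:2]=[CH:6][C:8](=O)[CH2:5]C(F)(F)F` is a diazo ketone, an open chain of four carbons with a terminal pair of nitrogens and no ring anywhere. C8 is the carbonyl carbon: it carries the oxygen by a double bond, and its two carbon neighbours are C6 and C5. C6 bears one hydrogen and is double-bonded to N2. N2 carries the formal positive charge and the terminal N7 the formal negative charge, with N2-N7 drawn as a double bond. C5 is a methylene carbon with two hydrogens, and its remaining neighbour is the carbon of the trifluoromethyl group. That group sits outside the list of changing bonds.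

Now the changes. C6-N2 breaks, and N2 and N7 leave as one neutral molecule, dinitrogen, `[N:7]#[N:2]`, with N2-N7 drawn as a triple bond. C5-C8 breaks and C5-C6 forms, which moves the methylene carbon from the carbonyl carbon onto its neighbour. C8-C6 rises to a double bond. The other product, `O=[C:8]=[CH:6][CH2:5]C(F)(F)F`, is a ketene: C8 now bears two double bonds, one to oxygen and one to C6, and C6 bears its hydrogen and C5. One molecule goes in, two neutral molecules come out.

Counted from the reactant at its lowest located minimum: electronic energies, gas phase, geometries from B3LYP-D3(BJ)/def2-SVP throughout. This step's barrier is 47.2 kcal/mol at B3LYP/def2-SVP and 47.7 kcal/mol at B3LYP-D3(BJ)/def2-SVP: it moves by +0.5 kcal/mol. That move has a median of 0.0 kcal/mol in its class (101 steps computed alike) and runs from -0.7 kcal/mol to +0.8 kcal/mol in eight of ten: this step lies inside that span. A small median move, 0.0 kcal/mol: what counts on a next step of this class computed alike is the allowance, 0.8 kcal/mol around the barrier at B3LYP/def2-SVP with the median added: it held in eight of ten or more of these steps. This step's own sum, 47.2 kcal/mol, misses its barrier at B3LYP-D3(BJ)/def2-SVP by 0.5 kcal/mol: within the allowance; taken as it is, the barrier at B3LYP/def2-SVP misses that at B3LYP-D3(BJ)/def2-SVP by 0.5 kcal/mol; this step is one of the 101 steps counted. This step's barrier is better taken from ωB97M-V/def2-TZVP, which on the same geometries gives 36.8 kcal/mol.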